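`C[C@](O)(C[C:5](CCc1ccccc1)=[O:6])c1ccccc1.[RuH:4]<-1<-2<-3<-4<-5<-6(<-[cH]7[cH]1[cH]2[cH]5[cH]3[cH]74)[N](S(c1ccc(C)cc1)(=O)=O)CC[NH2:1]6`

The organic partner is a ketone with carbonyl carbon C5 and oxygen O6, where C5 carries a phenylethyl group and a methylene leading to a tertiary alcohol with methyl and phenyl groups, and it is held beside a ruthenium complex: `C[C@](O)(C[C:5](CCc1ccccc1)=[O:6])c1ccccc1.[RuH:4]<-1<-2<-3<-4<-5<-6(<-[cH]7[cH]1[cH]2[cH]5[cH]3[cH]74)[N](S(c1ccc(C)cc1)(=O)=O)CC[NH2:1]6>>C[C@](O)(C[C@@H:5](CCc1ccccc1)[OH:6])c1ccccc1.[Ru:4]1<-2<-3<-4<-5<-6(<-[cH]7[cH]2[cH]3[cH]6[cH]4[cH]75)[NH:1]CC[N]1S(=O)(c1ccc(cc1)C)=O`. At the start and at the end the two drawn molecules make up a single complex. In the starting complex Ru4 bears benzene and a tosylated ethylenediamine. Arrows mark ligand atoms that lend electrons to the metal, and neighbouring carbons with arrows are held side-on as one unit. Ru4 and N1 are bonded within a five-membered ring that also holds the ethylene bridge and the sulfonyl-bearing nitrogen, with H4 on Ru4 and H1 on N1. The change drawn is a transfer of two hydrogens, one from ruthenium and one from nitrogen, to a carbonyl group. By the drawing, C5-H4 and O6-H1 form, and Ru4-H4 and N1-H1 break. A neural network potential named OrbMol v2 produced the geometries and energies. The product partner is a secondary alcohol, and the metal partner keeps Ru4 and N1 bonded in their five-membered ring.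

The forecaster was given the drawing, the kind of step, the method and a note on the starting form, and no number. The forecaster reasoned that the metal hydride H4 and the acidic amine proton H1, lying side by side, let the ketone take both across a six-membered ring in one step. It judged H4 quite hydridic on the electron-rich benzene-bound metal and H1 made more acidic by the tosyl group, and it expected proton donation to O6 to polarise the carbonyl and help hydride delivery to C5. Against that, the forecaster weighed the two alkyl substituents, which it mistakenly took to leave C5 less electrophilic than in an aryl ketone (a dialkyl ketone is usually the more electrophilic), and the room the bulky chain needed beside the arene, though it allowed that a weak contact there may help. It reasoned that a hydrogen bond from the remote hydroxyl to a sulfonyl oxygen or to O6 would stabilise the start and the saddle about equally. Counting from a bound minimum, it expected a modest barrier and an early-to-middle saddle, with hydride transfer leading proton transfer. For the overall energy it judged the new carbon-hydrogen and oxygen-hydrogen bonds offset by the lost carbonyl pi bond and metal hydride, and, with the amido product helped by nitrogen-to-metal donation and by the alcohol's hydrogen bond to nitrogen, it expected a step slightly uphill.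

Here is what the calculation found. OrbMol v2 imitates ωB97M-V/def2-TZVPD, and a small network taught at this level on like steps corrected the electronic energies. The path runs through to the alcohol, and it is less sure that no ion pair, with the hydride alone moved, lies on the way behind a saddle point of its own. Gas-phase electronic energy is meant, counted from the starting form. On that count the step has a barrier of 22.9 kcal/mol. Just one starting conformer and arrangement of the partners was followed. The step ends 8.1 kcal/mol above its start. That leaves a return barrier of 14.8 kcal/mol. Zero-point energy is not part of the electronic energies, while a hydrogen moves in this step. Now the verdicts on the energies. The forecast of 10.0 kcal/mol for the barrier lay 12.9 kcal/mol too low. On the end minus the start the forecaster said 2.0 kcal/mol, which is 6.1 kcal/mol too low.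

Where do the two hydrogens sit at the top? The hydride still bridges metal and carbon at the saddle point, nearer to carbon, while the proton is on the move. C5-H4 is 1.26 Å at the top, and at the top Ru4-H4 is 1.93 Å. The forecast named both of these distances. On C5-H4 at the saddle the forecaster named 1.52 Å, which is 0.26 Å too long. On Ru4-H4 in the transition state the forecaster said 1.74 Å, which is 0.19 Å too short. The remaining distances and angles complete the picture. O6-H1 stands at 1.32 Å at the top, and N1-H1 stands at 1.18 Å at the top. O6-C5 stands at 1.32 Å at the top, and Ru4-N1 comes to 2.08 Å at the top. The angle Ru4-H4-C5 measures 143° at the top, and at the top the angle N1-H1-O6 comes to 164°. Bond lengths at the start and the end are left out, as too few were checked.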